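The bonds to make and break carry their labels in the drawn reaction: `N#CC[C:8]1=[C:7](C(F)(F)F)[CH2:3][O:1][C:9](=O)[CH2:4]1>>N#CC[C:8]([C:7](C(F)(F)F)=[CH2:3])=[CH2:4].O=[C:9]=[O:1]`. Start with the ring on the left, which has six atoms, linked in the sequence C8, C7, C3, O1, C9, C4 and back to C8. C8 and C7 share the ring's one carbon-carbon double bond. C8 carries the cyanomethyl group and C7 carries the trifluoromethyl group. C3 and C4 are both methylene carbons. C9 is the carbonyl carbon of the ring ester, bonded to O1 and to C4.

Now take that ring apart. C4-C9 breaks, and C3-O1 breaks. Those two cuts divide the ring into a piece holding C9, O1 and the carbonyl oxygen, and a chain of four carbons, C3, C7, C8 and C4. On that piece, O1-C9 rises to a double bond, so C9 ends up with two double bonds to oxygen, and that is carbon dioxide. On the chain, C4-C8 rises to a double bond, C7-C3 rises to a double bond, and C8-C7 drops to a single bond. The result is a diene whose two double bonds end in methylene groups at C3 and C4, with the trifluoromethyl group still on C7 and the cyanomethyl group still on C8. No atom picks up a new bonding partner in this step, so each change is either a cut or a change of bond order.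

What a chemist wants to know next is how high the barrier to this step is. Each number in a solvent rests on single points at the gas-phase geometries, in electronic energy at B3LYP-D3(BJ)/def2-SVP, and is set against the gas phase; the barrier is counted from the minimum at the reactant end of the path; up to 0.5 kcal/mol counts as about the same. For this loss of carbon dioxide the calculation finds a barrier of 40.3 kcal/mol in the gas phase. As drawn, O1 and C9 stay bonded to each other on both sides of the arrow, and so do the neighbours along the chain C3, C7, C8 and C4. The conductor-like model lowers the barrier by 0.7 kcal/mol in acetonitrile and lowers it by 0.3 kcal/mol in toluene: the second counts as about the same as in the gas phase. SMD lowers the barrier by 0.3 kcal/mol in acetonitrile and raises it by 0.2 kcal/mol in toluene: both count as about the same as in the gas phase. For each solvent the two continuum models, the conductor-like one and SMD, give barriers within 0.5 kcal/mol of each other. The charges are IAO charges. The labelled atoms are C8, C7, C3, O1, C9 and C4 of the ring as drawn: C4-C9 breaks, C3-O1 breaks, C4-C8, C7-C3 and O1-C9 each rise to a double bond, and C8-C7 drops to a single bond. Signs aside, the labelled atoms bear 0.24 e more charge at the transition state than at the reactant end of the path. Take 100 steps computed alike whose labelled atoms bear over 0.10 e more charge, signs aside, at the transition state: acetonitrile in the conductor-like model lowers the barrier in 64 of them, leaves it about the same in 20 and raises it in 16; this step is among the 64 with the lower barrier; in SMD acetonitrile leaves this step's barrier about the same.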